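On the page stands `[CH2:3]=[S+:5][O-:9].FC(F)(F)[C:1]1=[CH:4]CCC1>>FC(F)(F)[C@@:1]12CCC[C@@H:4]1[O:9][S:5][CH2:3]2`. The forecaster pictured the sulfine as a three-atom dipole whose carbon C3 and oxygen O9 would add across the ring double bond at C1 and C4.

The step drawn here, read from left to right, is a 1,3-dipolar cycloaddition of a sulfine (a thiocarbonyl oxide) to an alkene. The group on the reacting carbon of the ring sits under the dipole's middle atom, and the ring that holds the reacting double bond points away from that atom. Partner A is `[CH2:3]=[S+:5][O-:9]`, which bears C3, S5 and O9, and partner B is `FC(F)(F)[C:1]1=[CH:4]CCC1`, which bears C1 and C4.

Partner A has carbon C3 doubly bound to sulfur S5, and S5 carries oxygen O9, with a formal positive charge on sulfur and a formal negative charge on oxygen. Partner B is a cyclopentene ring of five carbons with a trifluoromethyl group on C1 and a hydrogen on C4. Two bonds form, C3-C1 and O9-C4. C3-S5 drops to a single bond, and C1-C4 drops to a single bond. The product is a fused pair of rings: the old carbon ring and a new ring of C1, C4, O9, S5 and C3. C1 ends with four carbon neighbours.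

The forecaster reasoned that the substituents would decide how uneven the two new bonds were. The forecaster argued that C1 would best tolerate negative character because the trifluoromethyl group should stabilize charge on its neighbor. It reasoned that O9 would be the most nucleophilic end of the dipole because it carried the formal negative charge. The forecaster expected oxygen to attack the electron-poor C4 and expected charge to be pushed toward C1. It expected C3 to approach C1 with reluctance, since a quaternary centre at C1 would have a price and the small radius of oxygen should add to the gap. O9-C4 should then stand clearly the more advanced of the two at the transition state, and C3-C1 should trail it.

The forecaster reasoned that the trifluoromethyl group on the carbon bound to become quaternary would raise the cost of the step. It argued that a charge-rich oxygen end meeting an electron-poor alkene would lower that cost. The forecaster concluded that the two effects would balance in one figure for the barrier above the complex. The forecaster also concluded that one bond fairly developed and the other still long would put the transition state in the central region of the path.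

Now the computed path. The path has a single stage, and its saddle point carries a single imaginary frequency of 414i cm-1. Take the carbon end of the dipole: the optimised structure has a C3-C1 distance of 2.28 Å at the transition state. The forecast of 2.40 Å for C3-C1 came out 0.12 Å too long, which counts as a hit. At the oxygen end the calculation has an O9-C4 distance of 2.15 Å. The forecast of 2.05 Å for O9-C4 came out 0.10 Å too short, which counts as a hit. For scale, the product ring carries a C3-C1 distance of 1.55 Å at the product end of the path and an O9-C4 distance of 1.43 Å. C3-C1 makes up 64% of the stretching of the two forming bonds in the imaginary mode, and O9-C4 makes up 36% of the stretching of the two forming bonds in the imaginary mode.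

A chemist also asks what the two partners offer each other in their frontier orbitals. Partner A brings the HOMO of partner A at -7.3 eV at B3LYP-D3(BJ)/def2-SVP and the LUMO of partner A at -2.3 eV at B3LYP-D3(BJ)/def2-SVP. Partner B brings the HOMO of partner B at -7.3 eV at B3LYP-D3(BJ)/def2-SVP and the LUMO of partner B at -0.4 eV at B3LYP-D3(BJ)/def2-SVP. The gap from the HOMO of partner A to the LUMO of partner B at B3LYP-D3(BJ)/def2-SVP, 6.8 eV, is larger than the gap from the HOMO of partner B to the LUMO of partner A at B3LYP-D3(BJ)/def2-SVP, 5.0 eV.

Charges are IAO charges and bond orders are Wiberg bond orders in the IAO basis, at B3LYP-D3(BJ)/def2-SVP. On the charge side, partner B has given up 0.06 e of charge at the transition state, and partner A has taken up 0.06 e of charge at the transition state. How far have the bonds come? The two forming bonds show C3-C1 with a bond order of 0.34 at the transition state and O9-C4 with a bond order of 0.32. The bonds of the starting molecules stand at C3-S5 with a bond order of 1.39, C1-C4 with a bond order of 1.46 and S5-O9 with a bond order of 1.16. Counted between the two ends of the path, C3-C1 has made 35% of its change in bond order, and O9-C4 has made 33% of its change in bond order. C3-C1 and O9-C4 are about equally far along at the transition state, with a synchronicity of 0.97 at the transition state. The two bonds are thus more even than forecast, without the clear lead that the forecaster expected for O9-C4. On average the two forming bonds stand at 34% of their change in bond order at the transition state. The blind forecast that the transition state would be central does not hold: the saddle point is early.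

That leaves the energy of the step. What follows is electronic energy at ωB97M-V/def2-TZVP on geometries from B3LYP-D3(BJ)/def2-SVP in the gas phase wherever nothing else is named, with each barrier counted from the complex of the two partners. The step as a whole comes with a reaction energy in electronic energy between the minima at the two ends of the path at ωB97M-V/def2-TZVP//B3LYP-D3(BJ)/def2-SVP in the gas phase that comes to -34.6 kcal/mol. The climb to the saddle point comes out as a 22.6 kcal/mol barrier in electronic energy above the complex of the two partners at ωB97M-V/def2-TZVP//B3LYP-D3(BJ)/def2-SVP in the gas phase. The blind forecast of 21.0 kcal/mol for the barrier in electronic energy above the complex of the two partners at ωB97M-V/def2-TZVP//B3LYP-D3(BJ)/def2-SVP in the gas phase came out 1.6 kcal/mol too low, which counts as a hit.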